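Note to self: one change, at one carbon. Here is the tert-butyl member as drawn: `CC(C)(C)[C@H:3]([CH:8]=[CH2:5])[O:4][C:9](C)=[CH2:1]>>CC(C)(C)/[CH:3]=[CH:8]\[CH2:5][CH2:1][C:9](C)=[O:4]`. Here is the 2-chlorophenyl member: `C[C:9]([O:4][C@@H:3](c1ccccc1Cl)[CH:8]=[CH2:5])=[CH2:1]>>C[C:9](=[O:4])[CH2:1][CH2:5]/[CH:8]=[CH:3]\c1ccccc1Cl`. In both, C3 carries a hydrogen, O4, C8 and the group that varies. In the first member that group is a saturated carbon with three methyl groups. In the second it is a benzene ring with a chlorine on the ring position next to the attachment point. O4 continues to C9, which holds a methyl group and the methylene end C1, while C8 is double-bonded to the methylene end C5.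

Reading across the arrow, C1-C5 forms and O4-C3 breaks. C9-O4 rises to a double bond, C3-C8 rises to a double bond, and C1-C9 and C8-C5 each drop to a single bond. The varied group therefore stands directly on an atom that loses a bond, and in the product it sits on the new double bond.

Open questions. What does swapping the group on C3 do to the barrier? What happens at O4-C3, the bond on the changed atom? And what happens at C1-C5, across the ring?

The setting, unless another is named: electronic energy, ωB97M-V/def2-TZVP//B3LYP-D3(BJ)/def2-SVP, the gas phase, with a barrier measured from the reactant at its lowest located minimum. For the barrier, from the tert-butyl member to the 2-chlorophenyl member the barrier in electronic energy above the reactant at its lowest located minimum at ωB97M-V/def2-TZVP//B3LYP-D3(BJ)/def2-SVP in the gas phase goes down by 1.3 kcal/mol, from 39.2 kcal/mol to 37.9 kcal/mol.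

Now the saddle point of each member. The reacting atoms form a ring of six atoms, a boat for the tert-butyl member and a boat for the 2-chlorophenyl member. Bond orders are Wiberg bond orders in the IAO basis, at B3LYP-D3(BJ)/def2-SVP. The bond to look at next is O4-C3, then C1-C5. How do the two members stand on these bonds, in distance and in progress? The two members are about the same in the C1-C5 distance, the O4-C3 distance, the share of its change in bond order that C1-C5 has made and the share of its change in bond order that O4-C3 has made, all at the transition state.

Within each member, which bond has come further? O4-C3 is further along than C1-C5 at the transition state of the tert-butyl member, and O4-C3 is further along than C1-C5 at the transition state of the 2-chlorophenyl member. Where on the path does the saddle point sit? The transition state is central in both members.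

Where does the step end? The reaction energy in electronic energy between the reactant and the product, each at its lowest located minimum at ωB97M-V/def2-TZVP//B3LYP-D3(BJ)/def2-SVP in the gas phase for the 2-chlorophenyl member, -20.0 kcal/mol, is lower than that for the tert-butyl member, -15.6 kcal/mol.

Finally, a second pair of barriers to read beside the pair above: the barrier in electronic energy above the reactant at its lowest located minimum at B3LYP-D3(BJ)/def2-SVP in the gas phase for the tert-butyl member, 32.2 kcal/mol, and that for the 2-chlorophenyl member, 31.5 kcal/mol, are about the same.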